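At the reactant end of the path I have two separate molecules in hand and no new bond between them, and this is the step as drawn: `C/[N+:7]([O-:9])=[CH:6]/c1ccc(Cl)cc1.CS[C:1]#[C:5]C>>CS[C:1]1=[C:5](C)[O:9][N:7](C)[C@H:6]1c1ccc(Cl)cc1`. The step drawn here, read from left to right, is a 1,3-dipolar cycloaddition of a nitrone to an alkyne.

The nitrone is `C/[N+:7]([O-:9])=[CH:6]/c1ccc(Cl)cc1`. Its carbon C6 carries a hydrogen and a phenyl ring with chlorine in the para position. C6 is double-bonded to N7, which carries a methyl group and a formal positive charge, and N7 is joined to O9, which carries a formal negative charge. The alkyne is `CS[C:1]#[C:5]C`. Its triple bond is C1-C5, with the methylthio group on C1 and a methyl group on C5.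

Reading across to the right-hand side, two bonds form: C6-C1 and O9-C5. C6 and O9 are the two ends of the nitrone's three-atom chain, and C1 and C5 are the two ends of the triple bond, so a ring of five atoms closes: C1, C5, O9, N7 and C6. C6-N7 drops to a single bond. C1-C5 is drawn as a double bond in the ring. N7-O9 is drawn as a single bond on both sides. The right-hand side shows no formal charge.

As someone planning to run this, I want three things from the calculation: a place on the path, a height, and the state of the two new bonds at that place. Unless something else is named, an energy here is an electronic energy at B3LYP-D3(BJ)/def2-SVP in the gas phase and a barrier is counted from the complex of the two partners. Bond orders are Wiberg bond orders in the IAO basis.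

Where on the path does the transition state lie? The transition state comes at 38% of the stretch of the path in which the bonds change. How long are C6-C1 and O9-C5 at that place, and what bond orders do they have? The point at 38% of the stretch of the path in which the bonds change has an electronic energy at B3LYP-D3(BJ)/def2-SVP in the gas phase of 18.0 kcal/mol above the complex of the two partners, with 2.25 Å for C6-C1 (bond order 0.30), 2.03 Å for O9-C5 (0.35). How high is the barrier? The calculation finds a barrier that comes to 18.0 kcal/mol in electronic energy above the complex of the two partners at B3LYP-D3(BJ)/def2-SVP in the gas phase. Beside it stands a barrier that comes to 20.0 kcal/mol in electronic energy above the complex of the two partners at ωB97M-V/def2-TZVP//B3LYP-D3(BJ)/def2-SVP in the gas phase. How far have the bond changes come at that place? Judged by how far the bond changes have come at the transition state, 32% on average (under 40% early, over 60% late), the transition state is early; the per cent of the stretch says where it lies on the way, which is another measure. The path runs in one stage.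

Now C6-C1 and O9-C5 again, on the other side of the top. The point at 97% of the stretch of the path in which the bonds change has an electronic energy at B3LYP-D3(BJ)/def2-SVP in the gas phase of 24.1 kcal/mol below the complex of the two partners, with 1.55 Å for C6-C1 (bond order 0.94), 1.40 Å for O9-C5 (0.99). The path goes on beyond the point at 97% of that stretch: the energy there is still 14.2 kcal/mol above the minimum at the product end of the path. For the whole step the calculation gives a -38.3 kcal/mol reaction energy in electronic energy between the minima at the two ends of the path at B3LYP-D3(BJ)/def2-SVP in the gas phase.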